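The ring in which the bonds change has five atoms, and the labels on the reaction as drawn mark them: `Cl[C:3]#[N+:5][O-:7].COC[C:9](C(F)F)=[O:8]>>COC[C@@:9]1(C(F)F)[O:7][N:5]=[C:3](Cl)[O:8]1`. As drawn, from left to right, this step is a 1,3-dipolar cycloaddition of a nitrile oxide to a carbonyl group. Walk round the ring by label. C3 carries the chlorine and is drawn with a triple bond to N5, and N5 holds O7. C9 carries the difluoromethyl group and the methoxymethyl group, and it is doubly bonded to O8. Two bonds form, C3-O8 and O7-C9. O8-C9 drops to a single bond, and C3-N5 is drawn as a double bond in the product.

Anyone planning this reaction wants a barrier, and one saddle point can be quoted as several numbers. How high does it stand above the two starting molecules? What becomes of that height when the kind of energy changes? What becomes of it when the method changes on the same geometries?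

Start with the plain convention: unless something else is named, an energy here is an electronic energy at ωB97M-V/def2-TZVP on geometries from B3LYP-D3(BJ)/def2-SVP in the gas phase, and a barrier is counted from the separated molecules. On that footing the step has a barrier of 6.8 kcal/mol in electronic energy above the separated molecules at ωB97M-V/def2-TZVP//B3LYP-D3(BJ)/def2-SVP in the gas phase.

Now go through the kinds of energy. With zero-point energy included, the step has a barrier of 7.8 kcal/mol in electronic energy with zero-point energy above the separated molecules at ωB97M-V/def2-TZVP//B3LYP-D3(BJ)/def2-SVP in the gas phase. Enthalpy gives a barrier of 6.8 kcal/mol in enthalpy above the separated molecules at ωB97M-V/def2-TZVP//B3LYP-D3(BJ)/def2-SVP in the gas phase. Free energy gives a barrier of 21.3 kcal/mol in free energy (harmonic, 1 atm) above the separated molecules at ωB97M-V/def2-TZVP//B3LYP-D3(BJ)/def2-SVP in the gas phase. The same comparison can be made on the method used for the geometries: going from electronic energy to free energy (harmonic, 1 atm) at B3LYP-D3(BJ)/def2-SVP in the gas phase raises the barrier, counted from the separated molecules, by 14.5 kcal/mol.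

Soft vibrations get a separate treatment. The approach after Grimme places each vibration's entropy between that of a harmonic oscillator and that of a free rotor, closer to the rotor the softer the vibration, and it keeps zero-point energy and enthalpy harmonic. Treated this way, the step has a barrier of 20.7 kcal/mol in free energy (low modes after Grimme, 1 atm) above the separated molecules at ωB97M-V/def2-TZVP//B3LYP-D3(BJ)/def2-SVP in the gas phase.

The standard state comes next. The harmonic treatment gives a barrier of 19.4 kcal/mol in free energy (harmonic, 1 M) above the separated molecules at ωB97M-V/def2-TZVP//B3LYP-D3(BJ)/def2-SVP in the gas phase. The treatment after Grimme gives a barrier of 18.8 kcal/mol in free energy (low modes after Grimme, 1 M) above the separated molecules at ωB97M-V/def2-TZVP//B3LYP-D3(BJ)/def2-SVP in the gas phase.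

Then keep the structures and swap the method: on the geometries optimised at B3LYP-D3(BJ)/def2-SVP, the saddle point's and those of the minima on both sides, the barrier in electronic energy above the separated molecules in the gas phase comes to 4.1 kcal/mol at B3LYP-D3(BJ)/def2-SVP, 7.4 kcal/mol at B3LYP-D3(BJ)/def2-TZVP, 6.3 kcal/mol at M06-2X/6-31G(d), 7.9 kcal/mol at PBE0-D3(BJ)/def2-TZVP and 6.8 kcal/mol at ωB97M-V/def2-TZVP. Each swap can also be put as a shift. Taking the basis set first, in electronic energy in the gas phase, the change from B3LYP-D3(BJ)/def2-SVP to B3LYP-D3(BJ)/def2-TZVP//B3LYP-D3(BJ)/def2-SVP raises the barrier, counted from the separated molecules, by 3.3 kcal/mol. Next, in electronic energy in the gas phase, the change from B3LYP-D3(BJ)/def2-SVP to M06-2X/6-31G(d)//B3LYP-D3(BJ)/def2-SVP raises the barrier, counted from the separated molecules, by 2.2 kcal/mol. Then, in electronic energy in the gas phase, the change from B3LYP-D3(BJ)/def2-SVP to PBE0-D3(BJ)/def2-TZVP//B3LYP-D3(BJ)/def2-SVP raises the barrier, counted from the separated molecules, by 3.8 kcal/mol.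

Where does the step lead? It ends in the closed ring `COC[C@@]1(C(F)F)ON=C(Cl)O1`. The step has a reaction energy of -34.4 kcal/mol in electronic energy between the minima at the two ends of the path at B3LYP-D3(BJ)/def2-SVP in the gas phase. It also has a reaction energy of -43.8 kcal/mol in electronic energy between the minima at the two ends of the path at ωB97M-V/def2-TZVP//B3LYP-D3(BJ)/def2-SVP in the gas phase.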